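Question: how far along its path does the saddle point of this step lie, and does the step stand with its class in that respect?

In the reaction as drawn, `O=[C:2]1[C@H:11]2[CH:5]=[C:4](C(F)(F)F)[C@@H:9]([O:3]1)[C:8](c1ccccn1)=[CH:1]2>>O=[C:2]=[O:3].FC(F)(F)[c:4]1[cH:5][cH:11][cH:1][c:8](-c2ccccn2)[cH:9]1`, a trifluoromethyl group stands on C4, and a pyridine ring, joined through the carbon beside its nitrogen, stands on C8. C4 and C8 are both bonded to C9, so the two groups flank the bridgehead that carries the ring oxygen O3. C9 itself bears one hydrogen. The other bridgehead, C11, also bears one hydrogen and is bonded to the carbonyl carbon C2. Its neighbours C5 and C1 each bear a hydrogen and no other group. Each of the two drawn double bonds, C5-C4 and C1-C8, thus has one substituted carbon bonded to C9 and one hydrogen-bearing carbon bonded to C11.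

As drawn, from left to right, this step is a retro-Diels-Alder loss of carbon dioxide from the bicyclic adduct of a 2-pyrone and an alkyne.

The reactant has a six-membered ring of the carbons C11, C5, C4, C9, C8 and C1. A bridge of C2 and O3 spans C11 and C9, and C2 carries a carbonyl oxygen, so this bridge is a cyclic ester. The reactant has its two stereocentres at C11 and C9; the product ring has none.

Two bonds break: C11-C2, between one bridgehead and the carbonyl carbon, and C9-O3, between the other bridgehead and the ring oxygen. Both lie at the ends of the bridge, so C2, its carbonyl oxygen and O3 leave as one molecule, carbon dioxide, `O=[C:2]=[O:3]`. In it, O3-C2 rises to a double bond.

What remains is the six-membered ring, now a benzene ring, in `FC(F)(F)[c:4]1[cH:5][cH:11][cH:1][c:8](-c2ccccn2)[cH:9]1`. C11-C5, C11-C1, C4-C9 and C9-C8 gain double-bond character. C5-C4 and C1-C8, drawn double in the reactant, are bonds of the benzene ring in the product. C9, C5, C11 and C1 each keep one hydrogen, and C4 and C8 keep their groups, so the trifluoromethyl group and the pyridine ring stand meta to one another on the new ring, with C9 between them.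

Counted from the minimum at the reactant end of the path, the energies are electronic, at B3LYP-D3(BJ)/def2-SVP in the gas phase; how far a bond has come is measured by the share made of its change in Wiberg bond order from end to end of the path. The barrier comes to 15.6 kcal/mol, the reaction energy to -53.1 kcal/mol. The saddle point has C11-C2 at 1.78 Å (bond order 0.61) and C9-O3 at 1.90 Å (bond order 0.47). The 372 steps of its class, computed alike, have a median of 39% for how far the two breaking bonds have come at the saddle point, and eight of ten lie between 36% and 41%; here it is 40% on the mean: this step lies at the upper edge of that span, within a point of its end. Halved at the median of their reaction energies, -53.4 kcal/mol, these steps show a median of 39% at the saddle points of the more downhill half and of 39% in the other half: within a point of each other: in this class the two halves do not part; this step is of the less downhill half. Three classes, computed alike and ordered by their median reaction energies, each with that median and, behind it, the median of how far the bonds have come at its saddle points: this step's own class, 372 steps: -53.4 kcal/mol, 39%; 210 steps of the kind an electrocyclic ring opening of a cyclobutene: -9.5 kcal/mol, 45%; 181 steps of the kind a 1,3-silyl shift of an allylsilane: +4.2 kcal/mol, 51%. Over the steps of this step's class the bond in C11-C2's place is the further along at the saddle point in 0 of every 100, the one in C9-O3's place in 83; in 17 the two are level or no call can be made; for this step no call can be made. On a next step of this step's class allow for 3 points to either side of the class's median: eight of ten or more of its steps lie within that.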